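Notes to self, one step: `CCOC(=O)[CH2:5][C@@H:4](CC)[O:8][C:7](SC)=[S:3]>>CCOC(=O)/[CH:5]=[CH:4]\CC.CS[C:7](=[O:8])[SH:3]`.

Seeing the ester group on C5, the forecaster reasoned that H5 should be markedly acidic. It expected the hand-over of hydrogen to a soft, weakly basic sulfur to be the costliest part of a plain alkyl case. The forecaster reasoned that spreading negative charge onto the ester carbonyl should ease that transfer here.

As drawn, from left to right, this step is a Chugaev elimination. Reading the drawing: H5 sits on C5, O8 links C4 to C7, and S3 is the thiocarbonyl sulfur on C7. H5-S3 forms, H5-C5 breaks and C4-O8 breaks. C5-C4 gains double-bond character, O8-C7 rises to a double bond and C7-S3 drops to a single bond. In the new alkene the ethyl group on C4 and the ester group on C5 stand on the same side.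

That geometry should carry a price of its own, with the two groups eclipsed in the ring of the transition state. The forecaster concluded that the help from the ester should outweigh this price, and that the barrier should land somewhat below the plain alkyl case. It pictured H5 roughly midway in its transfer from C5 to S3. It expected H5-C5 to be stretched and H5-S3 to be long next to a normal sulfur-hydrogen bond. The forecaster concluded that the whole structure should sit midway between reactant and products.

Now the calculation. Here the level is ωB97M-V/def2-TZVP//B3LYP-D3(BJ)/def2-SVP in the gas phase, energies are told in electronic energy and a barrier is measured from the minimum at the reactant end of the path, save where something else is named. The climb comes out as a barrier of 34.4 kcal/mol in electronic energy above the minimum at the reactant end of the path at ωB97M-V/def2-TZVP//B3LYP-D3(BJ)/def2-SVP in the gas phase. The blind forecast of 33.0 kcal/mol for the barrier in electronic energy above the minimum at the reactant end of the path at ωB97M-V/def2-TZVP//B3LYP-D3(BJ)/def2-SVP in the gas phase turned out 1.4 kcal/mol too low, which counts as a hit. Across the whole step the calculation has a reaction energy that comes to 0.9 kcal/mol in electronic energy between the minima at the two ends of the path at ωB97M-V/def2-TZVP//B3LYP-D3(BJ)/def2-SVP in the gas phase.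

On to the geometry. The saddle point is a true one, with a single imaginary frequency of 480i cm-1. H5 starts out on C5 with an H5-C5 distance of 1.10 Å at the reactant end of the path. The optimised transition state has an H5-C5 distance of 1.25 Å at the transition state. The forecast of 1.40 Å for H5-C5 turned out 0.15 Å too long. The other end of the transfer shows an H5-S3 distance of 1.79 Å. The forecast of 1.62 Å for H5-S3 turned out 0.17 Å too short. For comparison, the finished bond has an H5-S3 distance of 1.36 Å at the product end of the path. The third bond runs from a C4-O8 distance of 1.46 Å at the reactant end of the path to a C4-O8 distance of 2.07 Å at the transition state.

By bond order is meant the Wiberg bond order in the IAO basis, by charge the IAO charge, at B3LYP-D3(BJ)/def2-SVP. The three bonds in play stand at an H5-S3 bond order of 0.34 at the transition state, an H5-C5 bond order of 0.55 and a C4-O8 bond order of 0.30. The bonds around them in the ring stand at a C5-C4 bond order of 1.25, an O8-C7 bond order of 1.51 and a C7-S3 bond order of 1.29. For charge, O8 is the atom to check, with O8 with a charge of -0.31 e at the reactant end of the path and then O8 with a charge of -0.43 e at the transition state.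

Now progress, bond by bond. H5-S3 has covered 37% of the way to its product bond order, and H5-C5 has covered 42% of the way to its product bond order. C4-O8 has covered 65% of the way to its product bond order. At the transition state, H5-C5 is less advanced than C4-O8. On average the three forming and breaking bonds stand at 48% of their change in bond order at the transition state, and the structure has a synchronicity of 0.82 at the transition state. On the overall position along the path, the blind forecast that the transition state would be central holds: the transition state is central.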